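How high is the pass between the two sides of `CC(C)(C)c1cc[nH:9][c:5](=[O:8])n1.[OH2:6]>>CC(C)(C)c1cc[n:9][c:5]([OH:8])n1.[OH2:6]`?

As drawn, from left to right, this step is a tautomerisation by a 1,3-proton shift over one relay molecule. Partner A is `CC(C)(C)c1cc[nH:9][c:5](=[O:8])n1`, which bears H9, C5, O8 and N9, and partner B is `[OH2:6]`, which bears H6 and O6.

Reading the drawing for bonds, then. The ring of partner A has six atoms. H9 sits on N9, and C5, the ring neighbour of N9, carries O8 as a double bond. The other neighbour of C5 is the second ring nitrogen, and the next ring carbon along carries the tert-butyl group. Partner B brings O6 with H6 on it. Two bonds form, H9-O6 and O8-H6, and two break, H9-N9 and O6-H6. On the product side C5-O8 drops to a single bond, and the ring keeps H9 no longer. Partner B gives away H6, takes H9 and leaves as the same kind of molecule.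

Open points for later me: does H6 land on O8 in a separate event from H9 leaving N9, or is it all one move? How far has each bond got at the top? Which way does charge run between the partners, and what does it cost to bend each of them into shape?

Sequence comes up front. Along the path the bonds change in one stage. Along the path O8-H6 and H9-O6 change together, and along the path O6-H6 and H9-N9 change together.

Next, the geometry. The two bonds that must go start out as H9-N9 measuring 1.03 Å at the reactant end of the path and O6-H6 measuring 0.99 Å. And at the top of the path? The optimised structure has lengths of 1.25 Å for H9-O6 and 1.18 Å for O8-H6 and 1.26 Å for H9-N9 and 1.26 Å for O6-H6 at the transition state.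

How far along is that? A note on terms: by bond order is meant the Wiberg bond order in the IAO basis, by charge the IAO charge, at B3LYP-D3(BJ)/ma-def2-SVP (with p functions on hydrogen). On average the four forming and breaking bonds stand at 53% of their change in bond order at the transition state, and this is a central transition state.

Which partner gives charge? Partner A has given up 0.05 e of charge at the transition state, and partner B has taken up 0.05 e of charge at the transition state.

Now the height of the pass. The level here is ωB97M-V/def2-TZVP//B3LYP-D3(BJ)/ma-def2-SVP (with p functions on hydrogen) in a conductor-like polarizable continuum model of water and the kind of energy electronic energy, save where another is named; a barrier is measured from the complex of the two partners; the geometries were optimised in that medium too. The calculation gives a 17.2 kcal/mol barrier in electronic energy above the complex of the two partners at ωB97M-V/def2-TZVP//B3LYP-D3(BJ)/ma-def2-SVP (with p functions on hydrogen) in a conductor-like polarizable continuum model of water.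

What about the bending of each partner? The electronic distortion energy of partner B at B3LYP-D3(BJ)/ma-def2-SVP (with p functions on hydrogen) in a conductor-like polarizable continuum model of water, 29.5 kcal/mol, is larger than that of partner A, 25.7 kcal/mol. The 25.7 kcal/mol of electronic energy to distort partner A, the 29.5 kcal/mol of electronic energy to distort partner B and the electronic interaction energy of -44.8 kcal/mol between them add up to the barrier of 10.4 kcal/mol in electronic energy above the separated molecules at B3LYP-D3(BJ)/ma-def2-SVP (with p functions on hydrogen) in a conductor-like polarizable continuum model of water.

Where does the step end? It closes with a 3.9 kcal/mol reaction energy in electronic energy between the minima at the two ends of the path at ωB97M-V/def2-TZVP//B3LYP-D3(BJ)/ma-def2-SVP (with p functions on hydrogen) in a conductor-like polarizable continuum model of water.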